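What can be read off the drawing alone? The reactant `C[CH:4](CN(N)[C:2](O)=[O:9])[OH:7]` has a secondary alcohol at C4: that carbon carries a methyl group, the hydrogen H4, the hydroxyl oxygen O7 with its hydrogen H7, and a methylene group. The methylene group is joined to a nitrogen that bears an amino group and the carbon C2. C2 is the carbon of a carbamic acid group, with a hydroxyl group and the doubly bonded oxygen O9. In the product `C[C:4](CN(N)[CH:2](O)[OH:9])=[O:7]` both hydrogens have changed places. C2-H4 forms and O9-H7 forms. C4-H4 breaks and O7-H7 breaks. C4-O7 rises to a double bond, and C2-O9 drops to a single bond. The reacting atoms C4, H4, C2, O9, H7 and O7 close a ring of six atoms at the transition state.

What would one say without a calculation? The forecaster pictured H4 moving as a hydride and H7 as a proton. The forecaster reasoned that nitrogen and the hydroxyl oxygen both feed electron density into C2, so that C2 should accept a hydride reluctantly. With no metal or acid at hand, the barrier was expected to be high. The forecaster thought the product would lie above the reactant, and it reasoned that the transition state should therefore come late. The forecaster argued that O9 would have to take up its proton to make C2 receptive, so O7-H7 should change before C4-H4. The forecaster expected a single saddle without a pause, hence one continuous stage.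

Now the sceptic's questions. To follow a path one has to know what the energies and the bond orders mean. On the energies: what follows is electronic energy at B3LYP-D3(BJ)/def2-SVP in the gas phase wherever nothing else is named, with each barrier counted from the minimum at the reactant end of the path. As to the bonds, the bond orders are of Wiberg's kind, in the IAO basis.

Where do the two hydrogens stand on the way up, between their old partners and their new ones? In the calculation, 27% into the stretch of the path in which the bonds change, the electronic energy at B3LYP-D3(BJ)/def2-SVP in the gas phase stands at 50.4 kcal/mol above the minimum at the reactant end of the path; C2-H4 is 1.66 Å long (bond order 0.16), O9-H7 is 1.24 Å long (0.38), C4-H4 is 1.21 Å long (0.73), O7-H7 is 1.21 Å long (0.49).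

The next thing to know is where on this stretch the top lies. The transition state lies at 42% of the stretch of the path in which the bonds change. How do the two hydrogens compare there? O7-H7 is further along than C4-H4 at the transition state, and at the transition state, O7-H7 and O9-H7 are about equally far along. The place of the saddle: the blind forecast that the transition state would be late does not hold: judged by how far the bond changes have come, the transition state is central.

How high is the top? The path's own summit is a 59.9 kcal/mol barrier in electronic energy above the minimum at the reactant end of the path at B3LYP-D3(BJ)/def2-SVP in the gas phase. A second functional on the same geometry yields a 62.2 kcal/mol barrier in electronic energy above the minimum at the reactant end of the path at ωB97M-V/def2-TZVP//B3LYP-D3(BJ)/def2-SVP in the gas phase. Set against the first of these, the blind forecast of 45.0 kcal/mol for the barrier in electronic energy above the minimum at the reactant end of the path at B3LYP-D3(BJ)/def2-SVP in the gas phase lies 14.9 kcal/mol under the calculated value.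

What remains to be looked at beyond the top is how H4 and H7 sit at their new partners C2 and O9, and what is left of the old bonds. On the product side, 75% into the stretch of the path in which the bonds change, the electronic energy at B3LYP-D3(BJ)/def2-SVP in the gas phase stands at 48.1 kcal/mol above the minimum at the reactant end of the path; C2-H4 is 1.14 Å long (bond order 0.82), O9-H7 is 1.01 Å long (0.73), C4-H4 is 1.87 Å long (0.08), O7-H7 is 1.59 Å long (0.13).

Does the path pause anywhere between the two ends? The blind forecast that the path would run in one stage holds: the path runs in one stage.

And which of the old bonds to hydrogen goes before the other? For the sequence along the path, the forecast that O7-H7 would change before C4-H4 along the path has the numbers leaning in its favour, though not by enough on every measure for a firm call: they put O7-H7 ahead on the way up and at the transition state, while on the product side they point slightly the other way.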